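I start with what is drawn. One partner is the azide `COC[N:1]=[N+:8]=[N-:2]`. The other is the alkene `COC[CH:3]=[CH2:5]`. The product is `COC[N:1]1[N:8]=[N:2][C@H:3](COC)[CH2:5]1`.

I look at the azide. Three nitrogens stand in a row: N1, then N8, then N2. N1 carries a methoxymethyl group. N8 is the middle atom and bears the formal positive charge. N2 is the terminal atom and bears the formal negative charge. It has no substituent.

Now the alkene. C3 and C5 share a double bond. C5 is the methylene end. C3 carries one hydrogen and a methoxymethyl group. Both partners therefore have the same kind of side chain, an ether oxygen one carbon away from a reacting atom.

I go on to the product. It holds a ring. I count its members: N1, N8, N2, C3, C5. Five atoms. N1 is now joined to C5. N2 is now joined to C3. So the substituted nitrogen meets the methylene end, and the bare nitrogen meets the substituted carbon. C3 becomes a stereocentre in the ring.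

I list the bond changes. N1-C5 forms. N2-C3 forms. C5-C3 drops to a single bond. N1-N8 drops to a single bond. The reacting atoms of the transition state make up a ring of five, the same five atoms as in the product.

My questions are these. Does the path have one stage or several? Where on it does the transition state lie? How high is the barrier? How far apart do the atoms of the two new bonds stand at each end of the stretch?

I need conventions before any number. For the bonds, the charges are IAO charges and the bond orders are of Wiberg's kind, in the IAO basis. For the rest, energies are given in electronic energy at B3LYP-D3(BJ)/def2-SVP in the gas phase, unless something else is named, and a barrier is counted from the complex of the two partners.

I take the shape of the path as my opening question. The calculation finds that the path runs in one stage.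

Now I walk along it. I begin at the reactant end and watch the two gaps between nitrogen and carbon. The calculation gives this start: 3% into the stretch of the path in which the bonds change, the electronic energy at B3LYP-D3(BJ)/def2-SVP in the gas phase stands at 9.9 kcal/mol above the complex of the two partners; N1-C5 is 2.55 Å long (bond order 0.06), N2-C3 is 2.65 Å long (0.05).

Next I look for the top. By the calculation, the transition state comes at 47% of the stretch of the path in which the bonds change. As for its character, judged by how far the bond changes have come, the transition state is early.

How high is that top? The calculation gives a barrier of 18.7 kcal/mol in electronic energy above the complex of the two partners at B3LYP-D3(BJ)/def2-SVP in the gas phase. On the same geometries the second method gives a barrier of 22.6 kcal/mol in electronic energy above the complex of the two partners at ωB97M-V/def2-TZVP//B3LYP-D3(BJ)/def2-SVP in the gas phase.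

What of the two new bonds on the way across? For one of them the calculation finds that N1-C5 is half changed at 58% of the stretch of the path in which the bonds change. For the other it finds that N2-C3 is half changed at 57% of that stretch.

What remains is the product end. I look at the same two contacts in the closed ring, and at the energy there. The calculation finds that 100% into the stretch of the path in which the bonds change, the electronic energy at B3LYP-D3(BJ)/def2-SVP in the gas phase stands at -13.2 kcal/mol above the complex of the two partners; N1-C5 is 1.56 Å long (bond order 0.92), N2-C3 is 1.58 Å long (0.93).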